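Which bonds have to be made and broken, atom by atom, in this step: `O=[N+]([O-])c1ccc(/[C:4]([CH:9]=[CH2:7])=[CH:8]/[CH:2]=[C:3]=O)cc1>>O=[N+]([O-])c1ccc([C:4]2=[CH:9][CH2:7][C:3](=O)[CH:2]=[CH:8]2)cc1`?

As drawn, from left to right, this step is a six-electron ring closure of a dienylketene to a cyclohexa-2,4-dienone.

Start with C3-C7: this is the bond to be made, and it joins the two ends of a carbon chain. Nothing has to break outright; the other changes are changes between single and double bonds along that chain. In the reactant the chain runs through six carbons. C7 is a methylene end, double-bonded to C9. C9 is singly bonded to C4, C4 is double-bonded to C8, C8 is singly bonded to C2, and C2 is double-bonded to C3. C3 is the ketene carbon: it carries a doubly bonded oxygen and bears no hydrogen. C9, C8 and C2 each bear one hydrogen. C4 bears a phenyl ring with a nitro group para to C4.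

Now the product. C3-C7 closes a six-membered ring. C3-C2 drops to a single bond, C8-C4 drops to a single bond, and C9-C7 drops to a single bond. C2-C8 rises to a double bond, and C4-C9 rises to a double bond. C3 is now a ketone carbon, with ring bonds to C2 and C7. C7 keeps its two hydrogens as a ring methylene between C3 and C9. The nitrophenyl group stands on C4, which lies across the ring from C3.

Every structure stays as optimised in the gas phase; a solvent model changes the energy alone; each barrier stands above the minimum at the reactant end of the path; the barriers told here are electronic energies, all at B3LYP-D3(BJ)/def2-SVP. This step's barrier stands at 6.9 kcal/mol in the gas phase and at 6.6 kcal/mol in a conductor-like polarizable continuum model of toluene, a shift of -0.3 kcal/mol with the change of medium. With 67 steps of this class counted, the median shift of the barrier is -0.2 kcal/mol; eight of ten lie between -0.3 kcal/mol and -0.1 kcal/mol; this step, itself counted, lies at the lower edge of that span. If a further step of this class is in question, the barrier in the gas phase less 0.2 kcal/mol serves as the estimate of the one in the conductor-like model of toluene; the margin on that is 0.1 kcal/mol (so far does the span reach from its median); what the margin covers is the shift's spread among the counted steps, not a model's error. With this step's own numbers the rule reads 6.9 kcal/mol less 0.2 kcal/mol, or 6.7 kcal/mol; the barrier computed in the conductor-like model of toluene is 6.6 kcal/mol, so that 0.1 kcal/mol lies between the two, inside the margin; had nothing been taken off, 0.3 kcal/mol would lie between the two.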